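In `COc1ccc(C[C:5]#[CH:6])cc1`, the alkyne carbon C5 carries a methylene group that links it to a benzene ring with a para methoxy group, and the terminal alkyne carbon C6 carries a hydrogen atom. In `C[S:8][OH:3]`, the sulfur S8 bears a methyl group and O3, and O3 bears H3. The reaction as drawn is `COc1ccc(C[C:5]#[CH:6])cc1.C[S:8][OH:3]>>COc1ccc(C[C:5](=[CH2:6])[S@@:8](C)=[O:3])cc1`. As drawn, from left to right, this step is a syn addition of a sulfenic acid to an alkyne over five centres, giving the vinyl sulfoxide. Read from the structures, C6-H3 forms, C5-S8 forms and O3-H3 breaks. The triple bond C6-C5 becomes a double bond, the single bond S8-O3 becomes a double bond, and S8 ends up bonded to the methyl group, O3 and C5. How high is the barrier for this reorganisation, and how much does its value depend on the level used to evaluate the energy? The saddle point and the minima on both sides were optimised at B3LYP-D3(BJ)/def2-SVP, and every other level here is a single point on those geometries. The level is B3LYP-D3(BJ)/def2-SVP in the gas phase, the energies are given in electronic energy and a barrier is counted from the separated molecules, unless something else is named. On the geometry's own level, the step has a 3.6 kcal/mol barrier at B3LYP-D3(BJ)/def2-SVP in the gas phase, in electronic energy, above the separated molecules. The calculation places the products at a -29.3 kcal/mol reaction energy at B3LYP-D3(BJ)/def2-SVP in the gas phase, in electronic energy, between the separate, relaxed molecules of the two sides. What do the single points give for these two quantities? The first one returns a 13.2 kcal/mol barrier at B3LYP/6-31G(d)//B3LYP-D3(BJ)/def2-SVP in the gas phase, in electronic energy, above the separated molecules, and in electronic energy in the gas phase, the change from B3LYP-D3(BJ)/def2-SVP to B3LYP/6-31G(d)//B3LYP-D3(BJ)/def2-SVP raises the barrier, counted from the separated molecules, by 9.6 kcal/mol. The two sides of the step are separated there by a -25.1 kcal/mol reaction energy at B3LYP/6-31G(d)//B3LYP-D3(BJ)/def2-SVP in the gas phase, in electronic energy, between the separate, relaxed molecules of the two sides. The next level has the same name and basis set, with a dispersion correction added. It returns a 3.6 kcal/mol barrier at B3LYP-D3(BJ)/6-31G(d)//B3LYP-D3(BJ)/def2-SVP in the gas phase, in electronic energy, above the separated molecules, and in electronic energy in the gas phase, the change from B3LYP-D3(BJ)/def2-SVP to B3LYP-D3(BJ)/6-31G(d)//B3LYP-D3(BJ)/def2-SVP moves the barrier, counted from the separated molecules, by 0.0 kcal/mol: the two values count as about the same. Its energy balance for the step is a -34.6 kcal/mol reaction energy at B3LYP-D3(BJ)/6-31G(d)//B3LYP-D3(BJ)/def2-SVP in the gas phase, in electronic energy, between the separate, relaxed molecules of the two sides. A different functional and a different basis set come next. The calculation returns a 2.7 kcal/mol barrier at PBE0-D3(BJ)/def2-TZVP//B3LYP-D3(BJ)/def2-SVP in the gas phase, in electronic energy, above the separated molecules, and in electronic energy in the gas phase, the change from B3LYP-D3(BJ)/def2-SVP to PBE0-D3(BJ)/def2-TZVP//B3LYP-D3(BJ)/def2-SVP moves the barrier, counted from the separated molecules, by 0.9 kcal/mol: the two values count as about the same. The balance for the step is a -38.7 kcal/mol reaction energy at PBE0-D3(BJ)/def2-TZVP//B3LYP-D3(BJ)/def2-SVP in the gas phase, in electronic energy, between the separate, relaxed molecules of the two sides. Another functional now appears with that basis set. This single point returns a 9.9 kcal/mol barrier at ωB97M-V/def2-TZVP//B3LYP-D3(BJ)/def2-SVP in the gas phase, in electronic energy, above the separated molecules, and in electronic energy in the gas phase, the change from B3LYP-D3(BJ)/def2-SVP to ωB97M-V/def2-TZVP//B3LYP-D3(BJ)/def2-SVP raises the barrier, counted from the separated molecules, by 6.3 kcal/mol. The step has a -32.5 kcal/mol reaction energy at ωB97M-V/def2-TZVP//B3LYP-D3(BJ)/def2-SVP in the gas phase, in electronic energy, between the separate, relaxed molecules of the two sides. The last level goes back to the basis set of the geometry's own level, with one further functional. It returns an 8.8 kcal/mol barrier at ωB97X-D/def2-SVP//B3LYP-D3(BJ)/def2-SVP in the gas phase, in electronic energy, above the separated molecules, and in electronic energy in the gas phase, the change from B3LYP-D3(BJ)/def2-SVP to ωB97X-D/def2-SVP//B3LYP-D3(BJ)/def2-SVP raises the barrier, counted from the separated molecules, by 5.2 kcal/mol. The series closes with a -27.7 kcal/mol reaction energy at ωB97X-D/def2-SVP//B3LYP-D3(BJ)/def2-SVP in the gas phase, in electronic energy, between the separate, relaxed molecules of the two sides.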